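Both reactants, `C/[N:3]=[CH:1]/[O:7][c:6]1ccc(C(=O)OC)cn1` and `C/[N:3]=[CH:1]/[O:7][c:6]1ccccn1`, carry a pyridine ring whose carbon C6 bears O7 and stands next to the ring nitrogen. O7 is joined to C1, and C1 is joined by a double bond to N3, which carries a methyl group. The step `COC(=O)c1cc[c:6]([O:7]/[CH:1]=[N:3]/C)nc1>>COC(=O)c1cc[c:6]([N:3](C)[CH:1]=[O:7])nc1` moves N3 onto the ring: C6-N3 forms, C6-O7 breaks, O7-C1 rises to a double bond and C1-N3 drops to a single bond. The products are `COC(=O)c1ccc(N(C)C=O)nc1` and `CN(C=O)c1ccccn1`.

One thing differs between the two members. The methoxycarbonyl member has an ester group on the ring carbon para to C6, where the hydrogen member has a hydrogen. That ring carbon neither gains nor loses a bond, and it stands next to no reacting atom.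

The forecaster reasoned that negative charge would spread into the ring as N3 came onto C6. It expected that charge to reach the carbon para to C6. The forecaster argued that an ester there would delocalise the charge. It concluded that the methoxycarbonyl member would have the lower barrier. The forecaster also guessed how far apart the two barriers would lie.

What follows is electronic energy at ωB97M-V/def2-TZVP on geometries from B3LYP-D3(BJ)/def2-SVP in the gas phase wherever nothing else is named, with each barrier counted from the reactant at its lowest located minimum. The blind forecast that the methoxycarbonyl member would have the lower barrier holds: the barrier in electronic energy above the reactant at its lowest located minimum at ωB97M-V/def2-TZVP//B3LYP-D3(BJ)/def2-SVP in the gas phase for the hydrogen member, 39.7 kcal/mol, is higher than that for the methoxycarbonyl member, 36.7 kcal/mol. In the calculation, the barrier in electronic energy above the reactant at its lowest located minimum at ωB97M-V/def2-TZVP//B3LYP-D3(BJ)/def2-SVP in the gas phase of the methoxycarbonyl member lies 3.0 kcal/mol below that of the hydrogen member. On the size of this gap, the blind forecast of 4.0 kcal/mol for the gap by which the methoxycarbonyl member would lie below the other, both barriers taken in electronic energy above the reactant at its lowest located minimum at ωB97M-V/def2-TZVP//B3LYP-D3(BJ)/def2-SVP in the gas phase, came out 1.0 kcal/mol too large, which counts as a hit.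

The two transition states come next. By bond order is meant the Wiberg bond order in the IAO basis, by charge the IAO charge, at B3LYP-D3(BJ)/def2-SVP. The transition state is central in both members. Both bonds to the ring that change sit on C6, the carbon para to the ester group. The new bond to N3 is the one to ask about now. C6-N3 at the transition state of the hydrogen member, 1.85 Å, is longer than that bond at the transition state of the methoxycarbonyl member, 1.80 Å. The bond to O7 is the other one at that carbon. C6-O7 at the transition state of the hydrogen member, 1.73 Å, is longer than that bond at the transition state of the methoxycarbonyl member, 1.67 Å. C6-O7 and C6-N3 are about equally far along at the transition state of the hydrogen member.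

The charges on the reacting atoms can be set beside these lengths. The charge on C6 at the transition state of the hydrogen member, 0.34 e, and that at the transition state of the methoxycarbonyl member, 0.36 e, are about the same. The saddle point of the hydrogen member shows a charge of -0.39 e on O7 at the transition state of the hydrogen member and a charge of -0.23 e on N3. Its counterpart in the methoxycarbonyl member shows a charge of -0.37 e on O7 at the transition state of the methoxycarbonyl member and a charge of -0.21 e on N3.

Where the step ends is the next question. The reaction energy in electronic energy between the separate, relaxed molecules of the two sides at ωB97M-V/def2-TZVP//B3LYP-D3(BJ)/def2-SVP in the gas phase for the hydrogen member, -22.1 kcal/mol, and that for the methoxycarbonyl member, -22.5 kcal/mol, are about the same. Beside these energies stands a second pair of barriers: the barrier in electronic energy above the reactant at its lowest located minimum at B3LYP-D3(BJ)/def2-SVP in the gas phase for the hydrogen member, 40.0 kcal/mol, is higher than that for the methoxycarbonyl member, 37.4 kcal/mol.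

And the C6-O7 distance at the transition state beside the barrier?

In this pair the lower barrier in electronic energy above the reactant at its lowest located minimum at ωB97M-V/def2-TZVP//B3LYP-D3(BJ)/def2-SVP in the gas phase goes with the shorter C6-O7 distance at the transition state.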